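The bonds to be made and broken are read from the reaction as drawn, `[CH3:4][OH:1].CC(C)[N:3]=[C:9](C)C>>[CH2:4]=[O:1].CC(C)[NH:3][CH:9](C)C`: H4-C9 and H1-N3 form, H4-C4 and O1-H1 break. As drawn, from left to right, this step is an uncatalysed transfer of two hydrogens from an alcohol to an imine.

Which molecule gives up which hydrogens? The alcohol is methanol, `[CH3:4][OH:1]`. Its carbon, C4, carries O1 and three hydrogens, and its oxygen, O1, carries a single hydrogen, H1. Of the three hydrogens on C4, H4 is the one that leaves, and the two others stay on C4. H1 is the one hydrogen on O1, so O1 ends up with none.

Which atoms take them up? The imine `C[C:9](C)=[N:3]C(C)C` holds one carbon-nitrogen double bond, C9-N3. N3 bears an isopropyl group and no hydrogen. C9 bears two methyl groups and no hydrogen. H4 passes from C4 to C9, and H1 passes from O1 to N3, so each end of the double bond receives one hydrogen: carbon takes the hydrogen from carbon, and nitrogen takes the hydrogen from oxygen.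

What becomes of the bonds between the heavy atoms? C4-O1 rises to a double bond, and C9-N3 drops to a single bond. Neither of these two bonds breaks. No carbon, nitrogen or oxygen atom of one molecule becomes bonded to a carbon, nitrogen or oxygen atom of the other; only hydrogens change partners.

What comes out? Two molecules again: formaldehyde, `[CH2:4]=[O:1]`, with its new double bond between C4 and O1, and diisopropylamine, `CC(C)[NH:3][CH:9](C)C`, in which N3 now bears the former H1 and C9 now bears the former H4.

Gas phase, electronic energies, barriers from the separated molecules; the geometries come from B3LYP-D3(BJ)/def2-SVP. The barrier of this step: 17.8 kcal/mol at B3LYP-D3(BJ)/def2-SVP; 23.9 kcal/mol at B3LYP-D3(BJ)/def2-TZVP; the move, +6.1 kcal/mol. Of its class 50 steps are computed alike: for them that move has a median of +5.7 kcal/mol, and eight of ten lie between +5.0 kcal/mol and +6.8 kcal/mol: this step lies inside that span. The barrier at B3LYP-D3(BJ)/def2-SVP with the class's median added came within 1.1 kcal/mol of the barrier at B3LYP-D3(BJ)/def2-TZVP in eight of ten or more of these steps: allow for as much on a next step of the class. For this step the sum is 23.5 kcal/mol and the barrier at B3LYP-D3(BJ)/def2-TZVP 23.9 kcal/mol: 0.4 kcal/mol apart, within the allowance; with nothing added the two barriers lie 6.1 kcal/mol apart; this step is one of the 50 steps counted.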